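`C[c:7]1[n:8][n:6](-c2c(F)c(F)c(F)c(F)c2F)[c:5](=O)[o:3]1>>C[C:7]#[N+:8][N-:6]c1c(F)c(F)c(F)c(F)c1F.O=[C:5]=[O:3]`

`CC(=O)c1ccc(-[n:6]2[n:8][c:7](C)[o:3][c:5]2=O)cc1>>CC(=O)c1ccc([N-:6][N+:8]#[C:7]C)cc1.O=[C:5]=[O:3]`

As drawn, from left to right, either reaction is a loss of carbon dioxide from a 1,3,4-oxadiazol-2(3H)-one to a nitrile imine.

What stays the same in both reactions is the heterocycle: a five-membered ring of one oxygen, two nitrogens and two carbons, with a methyl group on one ring carbon and a carbonyl on the other. Going round the ring, O3 is bonded to C5, C5 carries the carbonyl oxygen and is bonded to N6, N6 is bonded to N8, N8 is double-bonded to C7, and C7, which holds the methyl group, is bonded to O3. Two ring bonds break, C7-O3 and N6-C5, and no new bond forms between atoms that were apart. C5-O3 rises to a double bond. C7-N8, drawn double in the ring, is drawn triple in the open product. The ring comes apart into two molecules. C5 leaves with O3 and the carbonyl oxygen as carbon dioxide. The other product is an open chain: the methyl-bearing C7 is triple-bonded to N8, which carries a formal positive charge, and N8 is bonded to N6, which carries a formal negative charge. The one change is the aryl group on N6, an atom that loses a bond. The pentafluorophenyl member has a benzene ring with fluorine on all five free carbons. The 4-acetylphenyl member has a benzene ring with an acetyl group opposite the carbon bonded to N6, further off from the reacting atoms.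

Gaps of 1.0 kcal/mol or less are left uncalled; either member's barrier starts from the reactant at its lowest located minimum; the numbers compared are electronic energies in the gas phase; the energies at both levels rest on the geometries optimised at B3LYP-D3(BJ)/def2-SVP.

The pentafluorophenyl member comes to a barrier of 50.9 kcal/mol at B3LYP-D3(BJ)/def2-SVP, the 4-acetylphenyl member to one of 53.3 kcal/mol; the pentafluorophenyl member's is the lower by 2.4 kcal/mol.

At ωB97M-V/def2-TZVP one finds a barrier of 56.4 kcal/mol for the pentafluorophenyl member and of 59.0 kcal/mol for the 4-acetylphenyl member, a gap of 2.6 kcal/mol with the pentafluorophenyl member as the lower.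

The change from B3LYP-D3(BJ)/def2-SVP to ωB97M-V/def2-TZVP moves the pentafluorophenyl member's barrier by +5.5 kcal/mol and the 4-acetylphenyl member's by +5.7 kcal/mol; the 4-acetylphenyl member's barrier less the pentafluorophenyl member's makes a gap of +2.4 kcal/mol before the change and of +2.6 kcal/mol after, a move of 0.2 kcal/mol.

Among 86 counted pairs that 41 reactions of the class form, a barrier's move has a median size of 5.6 kcal/mol, a gap's move one of 0.1 kcal/mol, and eight of ten gaps move by no more than 0.8 kcal/mol; counted over the 29 pairs whose gap is called at B3LYP-D3(BJ)/def2-SVP: the same order at ωB97M-V/def2-TZVP in 28, the other order in none, too close to call in 1; the count takes in this pair too.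

Where a further pair of the class comes in, the gap at ωB97M-V/def2-TZVP is estimated as the gap at B3LYP-D3(BJ)/def2-SVP, plus or minus 0.8 kcal/mol in eight cases of ten; against a gap's 0.1 kcal/mol, a barrier's own median move is 5.6 kcal/mol: twice as much or more; these numbers leave aside how near either level comes to the truth.

The gap of this pair moves by 0.2 kcal/mol, which lies within the 0.8 kcal/mol that covers eight cases of ten; and the order stands: the lower barrier is the pentafluorophenyl member's at B3LYP-D3(BJ)/def2-SVP and at ωB97M-V/def2-TZVP.

How often such an estimate holds was counted on some computed cases of the class; for further cases it may hold less often.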